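The bonds to make and break in `O=C(C(F)(F)F)[C:7]1=[CH:4][CH:5]=[CH:9][CH2:11][CH2:12]1.N#C/[CH:1]=[CH:8]\C#N>>O=C(C(F)(F)F)[c:7]1[cH:4][cH:5][cH:9][cH:11][cH:12]1.N#C[CH2:1][CH2:8]C#N`: H11-C1 and H12-C8 form, H11-C11 and C12-H12 break. As drawn, from left to right, this step is a transfer of two hydrogens from a dihydroarene to an alkene, drawn as one step.

Left-hand molecule: a six-membered carbon ring, running C7, C4, C5, C9, C11, C12 and closing back onto C7. The double bonds as drawn are C7-C4 and C5-C9, joined through the C4-C5 single bond, so this is a conjugated diene. C7 carries the trifluoroacetyl group, a ketone carbonyl with three fluorines on the carbon beyond it. C4, C5 and C9 each bear one hydrogen. C11 and C12 are the two saturated ring carbons, bonded to each other, and each bears two hydrogens: H11 is one of the pair on C11, H12 one of the pair on C12. The second hydrogen on each of these carbons stays in place.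

Right-hand molecule: a two-carbon alkene, C1 double-bonded to C8, each carbon bearing one hydrogen and one cyano group, the two cyano groups cis as drawn.

Note the pairing: C11 hands H11 to C1, and C12 hands H12 to C8. C1-C8 drops to a single bond. In the ring, C11-C12, C11-C9, C12-C7 and C4-C5, all single as drawn, gain double-bond character, and C7-C4 and C5-C9 become bonds of the new benzene ring. No bond inside the trifluoroacetyl group or the cyano groups changes. New on the right: that benzene ring, with the trifluoroacetyl group on C7 and one hydrogen on each other ring carbon, and a saturated chain in which C1 and C8 each bear two hydrogens and one cyano group.

Both barriers count from the separated molecules, at B3LYP-D3(BJ)/def2-SVP in the gas phase, with geometries and harmonic frequencies of that level; in this class two molecules meet at the saddle point. The energy that vibrations keep at absolute zero, the zero-point energy, differs between starting point and saddle point: that difference is added. The barrier goes from 19.1 kcal/mol in electronic energy to 15.7 kcal/mol with zero-point energy: by -3.4 kcal/mol. 33 reactions of the class are counted: their median correction is -3.2 kcal/mol, and four of five run from -3.5 kcal/mol to -2.4 kcal/mol. A margin of 0.8 kcal/mol around the electronic barrier less 3.2 kcal/mol took in at least four in five of these reactions: keep it for a further reaction. What the median correction gives here, 15.9 kcal/mol, misses the computed 15.7 kcal/mol by 0.2 kcal/mol: inside the margin. With the geometries unchanged, a better level, ωB97M-V/def2-TZVP, gives this step an electronic barrier of 29.9 kcal/mol.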